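In `CO[c:4]1o[cH:5][cH:6][cH:7]1` the ring carbon C4 carries a methoxy group and is bonded to the ring oxygen; C5, on the other side of that oxygen, carries only hydrogen. Between them run C7 and C6. In `C[C:8](C=O)=[CH2:3]` the alkene carbon C8 bears a methyl group and the aldehyde group, while C3 is a plain methylene end. The product `CO[C@:4]12O[C@H:5]([CH:6]=[CH:7]1)[CH2:3][C@@:8]2(C)C=O` shows what has to happen. C4-C8 forms and C5-C3 forms, which joins the two substituted carbons to each other and the two unsubstituted ones to each other. C4-C7 drops to a single bond, C6-C5 drops to a single bond, C8-C3 drops to a single bond, and C7-C6 rises to a double bond. The ring oxygen ends as a bridge between C4 and C5. At the saddle point the reacting atoms form a ring of six atoms; its shape is exo, with the aldehyde partner s-cis. The saddle point and the minima on both sides were optimised at B3LYP-D3(BJ)/def2-SVP, and every other level enters as a single point on those structures. How high is the barrier, and how does its value depend on the level chosen for the energy? A convention comes before any value: what follows is electronic energy at B3LYP-D3(BJ)/def2-SVP in the gas phase wherever nothing else is named, with each barrier counted from the separated molecules. The shifts are taken with the related levels leading and the remaining ones behind them. With the dispersion term left out, in electronic energy in the gas phase, the change from B3LYP-D3(BJ)/def2-SVP to B3LYP/def2-SVP//B3LYP-D3(BJ)/def2-SVP raises the barrier, counted from the separated molecules, by 9.0 kcal/mol. With the other basis set, in electronic energy in the gas phase, the change from B3LYP-D3(BJ)/def2-SVP to B3LYP-D3(BJ)/6-31G(d)//B3LYP-D3(BJ)/def2-SVP moves the barrier, counted from the separated molecules, by 0.9 kcal/mol, which counts as about the same. Next, in electronic energy in the gas phase, the change from B3LYP-D3(BJ)/def2-SVP to M06-2X/6-31G(d)//B3LYP-D3(BJ)/def2-SVP raises the barrier, counted from the separated molecules, by 3.1 kcal/mol. Two levels remain. For one of them, in electronic energy in the gas phase, the change from B3LYP-D3(BJ)/def2-SVP to ωB97X-D/def2-SVP//B3LYP-D3(BJ)/def2-SVP raises the barrier, counted from the separated molecules, by 3.9 kcal/mol. For the other, in electronic energy in the gas phase, the change from B3LYP-D3(BJ)/def2-SVP to ωB97X-D/6-311+G(d,p)//B3LYP-D3(BJ)/def2-SVP raises the barrier, counted from the separated molecules, by 5.6 kcal/mol. As for the values themselves, the barrier in electronic energy above the separated molecules in the gas phase, always with the saddle point and the minima on both sides as optimised at B3LYP-D3(BJ)/def2-SVP, comes to 9.9 kcal/mol at B3LYP-D3(BJ)/def2-SVP, 19.0 kcal/mol at B3LYP/def2-SVP, 9.0 kcal/mol at B3LYP-D3(BJ)/6-31G(d), 13.0 kcal/mol at M06-2X/6-31G(d), 15.5 kcal/mol at ωB97X-D/6-311+G(d,p) and 13.8 kcal/mol at ωB97X-D/def2-SVP.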